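Look first at the groups on the reacting atoms in `c1csc([C:8]#[N+:2][O-:9])c1.C[C:4](C)=[CH2:1]>>C[C:4]1(C)[O:9][N:2]=[C:8](c2cccs2)[CH2:1]1`. A thiophene ring sits on C8, and C8 is triple-bonded to N2, which carries O9. N2 bears the positive formal charge and O9 the negative one. On the alkene, C1 is a methylene end, while C4 carries two methyl groups.

As drawn, from left to right, this step is a 1,3-dipolar cycloaddition of a nitrile oxide to an alkene.

Which bonds must change as drawn? Two new bonds form, C8-C1 and O9-C4, while C8-N2 drops to a double bond and C1-C4 drops to a single bond. The product holds a five-membered ring with O9 joined to C4 and C8 joined to C1.

Where was the path located? The saddle point and the minima on both sides were optimised at B3LYP-D3(BJ)/def2-SVP, and at the saddle point the reacting atoms form a ring of five atoms. Every other level here is a single point on those geometries.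

How high is the barrier at the level of the optimisation? For what comes, energies are given in electronic energy at B3LYP-D3(BJ)/def2-SVP in the gas phase and a barrier is counted from the separated molecules, unless something else is named. The calculation gives a barrier of 8.4 kcal/mol at B3LYP-D3(BJ)/def2-SVP in the gas phase, in electronic energy, above the separated molecules.

What do the single points give for this saddle point? The first of them yields a barrier of 11.8 kcal/mol at M06-2X/6-31G(d)//B3LYP-D3(BJ)/def2-SVP in the gas phase, in electronic energy, above the separated molecules. The second yields a barrier of 12.3 kcal/mol at ωB97X-D/def2-SVP//B3LYP-D3(BJ)/def2-SVP in the gas phase, in electronic energy, above the separated molecules.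

And the energy of the whole reaction, from the two starting molecules to the ring? The level of the optimisation gives a -46.1 kcal/mol reaction energy at B3LYP-D3(BJ)/def2-SVP in the gas phase, in electronic energy, between the separate, relaxed molecules of the two sides. The first single point comes to a -56.9 kcal/mol reaction energy at M06-2X/6-31G(d)//B3LYP-D3(BJ)/def2-SVP in the gas phase, in electronic energy, between the separate, relaxed molecules of the two sides. The second comes to a -52.8 kcal/mol reaction energy at ωB97X-D/def2-SVP//B3LYP-D3(BJ)/def2-SVP in the gas phase, in electronic energy, between the separate, relaxed molecules of the two sides.

How far does each barrier stand from the one at the level of the optimisation? Taking the single points in the same sequence, from B3LYP-D3(BJ)/def2-SVP to M06-2X/6-31G(d)//B3LYP-D3(BJ)/def2-SVP the barrier, counted from the separated molecules, rises by 3.4 kcal/mol; both barriers are in electronic energy in the gas phase. For the second single point, from B3LYP-D3(BJ)/def2-SVP to ωB97X-D/def2-SVP//B3LYP-D3(BJ)/def2-SVP the barrier, counted from the separated molecules, rises by 3.9 kcal/mol; both barriers are in electronic energy in the gas phase.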